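In `C[CH:4]=[N+:5]=[N-:3].C/[CH:2]=[N:8]/C>>C[C@@H:4]1[N:5]=[N:3][N:8](C)[C@@H:2]1C` you have two bonds to make, C4-C2 and N3-N8. Does anything break altogether? As drawn, nothing does: C4-N5 drops to a single bond, and C2-N8 drops to a single bond. Now read the atoms. C4, N5 and N3 form a chain, with the formal plus charge on N5 and the formal minus charge on N3. C2 and N8 are the two ends of the double bond of the other partner, and each carries a methyl group. Each end of the chain has an atom to meet: C4 meets C2, and N3 meets N8. So a ring closes, and the product is a ring of five atoms, C4, N5, N3, N8 and C2, with both formal charges gone. As drawn, from left to right, this step is a 1,3-dipolar cycloaddition of a diazo compound to an imine.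

Now for the height of the climb, and here I want you to be careful. One saddle point can be quoted as several numbers, all of them correct. How high is it? From which zero do you count? And what becomes of the number when you keep the structures and change the level? Take these questions in turn.

Barriers are counted from the separated molecules; unless something else is named they are given in electronic energy, in the gas phase, at ωB97M-V/def2-TZVP//B3LYP-D3(BJ)/def2-SVP. On that count, the calculation gives a barrier of 19.5 kcal/mol in electronic energy above the separated molecules at ωB97M-V/def2-TZVP//B3LYP-D3(BJ)/def2-SVP in the gas phase.

What other starting point is there? Your two partners can also form a complex, a minimum of its own at the reactant end of the path. Take that complex as the zero, and the climb comes out as a barrier of 21.8 kcal/mol in electronic energy above the complex of the two partners at ωB97M-V/def2-TZVP//B3LYP-D3(BJ)/def2-SVP in the gas phase. How far apart do the two zeros lie? Counted from the complex of the two partners the barrier in electronic energy at B3LYP-D3(BJ)/def2-SVP in the gas phase is 3.4 kcal/mol higher than counted from the separated molecules. Keep basis-set superposition in mind: with a double-zeta basis, partners that sit close use each other's basis functions, so the complex and the saddle point both come out a few kcal/mol too low relative to the separated molecules.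

Now turn to the third question.

What does each method give on the same structures? With the saddle point and the minima on both sides kept as optimised at B3LYP-D3(BJ)/def2-SVP, the barrier in electronic energy above the separated molecules in the gas phase comes to 16.5 kcal/mol at B3LYP-D3(BJ)/def2-SVP, 14.8 kcal/mol at B3LYP-D3(BJ)/6-31G(d), 21.0 kcal/mol at M06-2X/def2-TZVP, 21.3 kcal/mol at ωB97X-D/def2-TZVP and 19.5 kcal/mol at ωB97M-V/def2-TZVP. And each shift against the level of the geometries? In electronic energy in the gas phase, the change from B3LYP-D3(BJ)/def2-SVP to B3LYP-D3(BJ)/6-31G(d)//B3LYP-D3(BJ)/def2-SVP lowers the barrier, counted from the separated molecules, by 1.7 kcal/mol. Next, in electronic energy in the gas phase, the change from B3LYP-D3(BJ)/def2-SVP to M06-2X/def2-TZVP//B3LYP-D3(BJ)/def2-SVP raises the barrier, counted from the separated molecules, by 4.5 kcal/mol. Then, in electronic energy in the gas phase, the change from B3LYP-D3(BJ)/def2-SVP to ωB97X-D/def2-TZVP//B3LYP-D3(BJ)/def2-SVP raises the barrier, counted from the separated molecules, by 4.8 kcal/mol.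

Where does the step lead you? The path shows a reaction energy of -23.3 kcal/mol in electronic energy between the minima at the two ends of the path at B3LYP-D3(BJ)/def2-SVP in the gas phase. The step has a reaction energy of -27.2 kcal/mol in electronic energy between the minima at the two ends of the path at ωB97M-V/def2-TZVP//B3LYP-D3(BJ)/def2-SVP in the gas phase.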